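`C[S@@H+:4][Si-:8](c1cc(F)cc(F)c1)c1cc(F)cc(F)c1`

Let us start with what sits on the two reacting atoms. S4 carries a methyl group and the hydrogen H4, and it bears a formal positive charge. Si8 is bonded to S4, carries two phenyl rings, each with two fluorine atoms meta to silicon, and bears a formal negative charge. We write the step on the board: `C[S@@H+:4][Si-:8](c1cc(F)cc(F)c1)c1cc(F)cc(F)c1>>C[S:4][SiH:8](c1cc(F)cc(F)c1)c1cc(F)cc(F)c1`.

As drawn, from left to right, this step is a shift of a hydrogen from sulfur to silicon in the Lewis adduct of a silylene with a single thiol molecule, the second half of the insertion into the S-H bond, computed in the gas phase.

Reading across the arrow, S4-H4 breaks and Si8-H4 forms. S4 keeps its methyl group and its bond to Si8, each silicon-aryl bond stays in place, and both formal charges are gone on the right. That is all the drawing tells us. What stands between the two ends? How high is the saddle point that the hydrogen has to pass? And when we say "the barrier" of this step, which number do we mean, counted from where, and with which energy method?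

Before any energy goes on the board, we fix the setting, unless another is named: electronic energy, ωB97M-V/def2-TZVP//B3LYP-D3(BJ)/def2-SVP, the gas phase, with a barrier measured from the reactant at its lowest located minimum. For the passage of H4 from sulfur to silicon, the calculation finds a 17.0 kcal/mol barrier at ωB97M-V/def2-TZVP//B3LYP-D3(BJ)/def2-SVP in the gas phase, in electronic energy, above the reactant at its lowest located minimum.

Now the starting point of the count. The path has a minimum of its own at its reactant end, and a barrier can be counted from there as well. The same saddle point then carries a 17.1 kcal/mol barrier at ωB97M-V/def2-TZVP//B3LYP-D3(BJ)/def2-SVP in the gas phase, in electronic energy, above the minimum at the reactant end of the path.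

Next we keep the geometries and change only the method behind the energy. What does each method make of this saddle point? The barrier in electronic energy above the reactant at its lowest located minimum in the gas phase, always with the saddle point and the minima on both sides as optimised at B3LYP-D3(BJ)/def2-SVP, comes to 14.3 kcal/mol at B3LYP-D3(BJ)/def2-SVP, 15.4 kcal/mol at B3LYP-D3(BJ)/6-31G(d), 17.3 kcal/mol at M06-2X/6-31G(d) and 17.0 kcal/mol at ωB97M-V/def2-TZVP. We can also set two of these beside the method that produced the geometries. With B3LYP-D3(BJ)/def2-SVP as the reference, B3LYP-D3(BJ)/6-31G(d)//B3LYP-D3(BJ)/def2-SVP gives a barrier, counted from the reactant at its lowest located minimum, that is 1.1 kcal/mol higher, in electronic energy in the gas phase. In the same way, with B3LYP-D3(BJ)/def2-SVP as the reference, M06-2X/6-31G(d)//B3LYP-D3(BJ)/def2-SVP gives a barrier, counted from the reactant at its lowest located minimum, that is 3.0 kcal/mol higher, in electronic energy in the gas phase.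

Where does the step lead? On the right stands the uncharged product, with H4 on silicon and the methyl group still on sulfur. We first write down a -45.8 kcal/mol reaction energy at B3LYP-D3(BJ)/def2-SVP in the gas phase, in electronic energy, between the minima at the two ends of the path. We then write a -48.1 kcal/mol reaction energy at ωB97M-V/def2-TZVP//B3LYP-D3(BJ)/def2-SVP in the gas phase, in electronic energy, between the minima at the two ends of the path.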